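A forecaster sitting down to this step could see the two structures, the bonds that change, the level and the medium, and could see no number from the calculation. The drawn reaction is `CSc1ccc([N:8]=[N+:2]=[N-:6])cc1.CO[C:7]#[CH:1]>>CO[c:7]1[n:6][n:2][n:8](-c2ccc(SC)cc2)[cH:1]1`. As drawn, from left to right, this step is a 1,3-dipolar cycloaddition of an azide to an alkyne. Partner A is `CSc1ccc([N:8]=[N+:2]=[N-:6])cc1`, which bears N2, N6 and N8, and partner B is `[CH:1]#[C:7]OC`, which bears C1 and C7.

Start with what the drawing shows. Partner A has a benzene ring with a methylthio group on one side and, opposite it, a chain of three nitrogens. N8 is joined to the ring, N2 stands in the middle of the chain with a formal plus charge, and N6 is the far end with a formal minus charge. Partner B is a short alkyne. C1 is the end carbon and carries a hydrogen, while C7 carries the methoxy oxygen. Two bonds form, N8-C1 and N6-C7. The product ring as drawn has five atoms, three nitrogens and two carbons. N2 sits between N6 and N8, the aryl ring stays on N8, the methoxy group stays on C7, and the hydrogen stays on C1. No atom leaves, and everything in the two partners ends up in the product.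

The forecaster reasoned that the oxygen on C7 would make the alkyne electron-rich and would put its largest orbital coefficient on C1. The forecaster mistakenly thought the accepting orbital of the azide would sit mainly on N8, whereas in an azide it is larger on the terminal nitrogen, here N6. On that mistaken premise, the pair N8 and C1 should interact most strongly. The forecaster expected N8-C1 to be the shorter of the two new bonds at the saddle point, and expected N6-C7 to stay noticeably longer. The barrier, the forecaster argued, would come from bending the azide and taking the alkyne out of its straight line. The forecaster thought the electron-rich alkyne would narrow the frontier gap and ease that cost. The forecaster pictured the barrier as counted from the complex of the two partners. The forecaster concluded that the saddle point would sit in the central part of the path.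

The calculation locates a saddle point with a single imaginary frequency of 415i cm-1. The path has a single stage, and along the path N8-C1 and N6-C7 change together. Of the stretching of the two forming bonds in the imaginary mode, N8-C1 makes up 36%, and of the stretching of the two forming bonds in the imaginary mode, N6-C7 makes up 64%.

Turning to the bond at the aryl-bearing nitrogen, the optimised structure has N8-C1 at 2.21 Å at the transition state, and the forecast of 2.15 Å for N8-C1 was 0.06 Å too short, which counts as a hit. On the side of the methoxy group the computed structure shows N6-C7 at 2.25 Å. The forecast of 2.35 Å for N6-C7 was 0.10 Å too long, which counts as a hit. For comparison, the same two bonds come to N8-C1 at 1.37 Å at the product end of the path and N6-C7 at 1.36 Å.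

How high is the climb to this saddle point? Energies are given in electronic energy at ωB97M-V/def2-TZVP//B3LYP-D3(BJ)/def2-SVP in the gas phase, unless something else is named, and a barrier is counted from the complex of the two partners. Over the whole step the calculation has a -76.7 kcal/mol reaction energy in electronic energy between the minima at the two ends of the path at ωB97M-V/def2-TZVP//B3LYP-D3(BJ)/def2-SVP in the gas phase. Keeping the structures of the saddle point and of the minima on both sides as B3LYP-D3(BJ)/def2-SVP gave them, the barrier in electronic energy above the complex of the two partners in the gas phase is 20.6 kcal/mol at B3LYP-D3(BJ)/def2-SVP, 20.4 kcal/mol at B3LYP/6-31G(d), 26.1 kcal/mol at ωB97X-D/6-311+G(d,p), 27.4 kcal/mol at ωB97X-D/def2-TZVP and 25.7 kcal/mol at ωB97M-V/def2-TZVP. The blind forecast of 22.0 kcal/mol for the barrier in electronic energy above the complex of the two partners at ωB97M-V/def2-TZVP//B3LYP-D3(BJ)/def2-SVP in the gas phase was 3.7 kcal/mol too low.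

How far have the bonds come at the saddle point? Bond orders are Wiberg bond orders in the IAO basis and charges are IAO charges, at B3LYP-D3(BJ)/def2-SVP. The bond order of N8-C1 at the transition state, 0.26, and that of N6-C7, 0.26, are about the same. The old links of the two partners show a bond order of 2.12 for N2-N6 at the transition state and a bond order of 2.42 for C1-C7. N8-C1 stands at 21% of its change in bond order, and N6-C7 stands at 20% of its change in bond order. The two forming bonds have made 21% of their change in bond order on average. The blind forecast that the transition state would be central does not hold: the saddle point is early.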